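`N#CC[C:7]1=[CH:5][CH2:1][C:9](=O)[O:4][C@@H:3]1c1ccccc1`

A phenyl group and a hydrogen sit on C3, which is a stereocentre, and a cyanomethyl group sits on the neighbouring C7. C5 carries one hydrogen, C1 carries two, and C9 is a carbonyl carbon, bonded to O4 and to an oxygen of its own. Drawn with its labels, the reaction is `N#CC[C:7]1=[CH:5][CH2:1][C:9](=O)[O:4][C@@H:3]1c1ccccc1>>N#CC/[C:7]([CH:5]=[CH2:1])=[CH:3]/c1ccccc1.O=[C:9]=[O:4]`. The step drawn here, read from left to right, is a retro-hetero-Diels-Alder loss of carbon dioxide from a 3,6-dihydro-2-pyranone to a diene.

What is the reactant? The molecule `N#CC[C:7]1=[CH:5][CH2:1][C:9](=O)[O:4][C@@H:3]1c1ccccc1` is a lactone. Its six-membered ring runs from C7 through C5, C1, C9, O4 and C3 and back to C7. The one carbon-carbon double bond of this ring joins C5 and C7, and the ester link runs from C9 through O4 to C3.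

Which bonds break? Two of them do. C1-C9, between the ring methylene carbon and the carbonyl carbon, breaks. C3-O4, between the carbon bearing the phenyl group and the ring oxygen, breaks as well. No bond forms between atoms that were apart, and one molecule becomes two.

Which bonds change their order? C1-C5 rises to a double bond. C7-C3 rises to a double bond. O4-C9 rises to a double bond. C5-C7 drops to a single bond. No bond of the phenyl group or of the cyanomethyl group changes.

What is new in the products? They are the diene `[CH2:1]=[CH:5]/[C:7](=[CH:3]\c1ccccc1)CC#N` and carbon dioxide `O=[C:9]=[O:4]`. The diene ends in a methylene group at C1 and in C3, which bears the phenyl group and one hydrogen and is no longer a stereocentre. The cyanomethyl group stands on C7, an inner carbon of the diene. In the second product, C9 holds two oxygens, O4 among them.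

B3LYP-D3(BJ)/def2-SVP for energies, geometries and harmonic frequencies alike, an ideal gas at 298.15 K and 1 atm; in this class one molecule passes through the saddle point, and barriers count from the reactant at its lowest located minimum. The Gibbs free energy of activation is the electronic barrier plus the changes in zero-point energy and thermal enthalpy, plus the entropy term, which is minus the temperature times the change in entropy. In electronic energy 41.0 kcal/mol, in free energy 38.4 kcal/mol: this reaction's correction comes to -2.6 kcal/mol. By itself the entropy term is -0.3 kcal/mol: on one molecule's way to the saddle point, translation and nearly all rotation stay as they were. Four in five of 491 counted reactions of the class show a correction from -2.9 kcal/mol to -1.4 kcal/mol, median -2.2 kcal/mol; here it lies inside that range. Taking 2.2 kcal/mol off the electronic barrier of each of these reactions gave the one in free energy to within 0.8 kcal/mol in at least four cases in five: the margin to keep. Here: 41.0 kcal/mol less 2.2 kcal/mol leaves 38.8 kcal/mol, against 38.4 kcal/mol computed: 0.4 kcal/mol apart, inside the margin. On the same geometries the more reliable ωB97M-V/def2-TZVP gives this step an electronic barrier of 49.0 kcal/mol.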